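`Br[C:6]#[N+:8][O-:7].C/[CH:5]=[CH:1]/C(F)(F)F`

A bromine atom sits on C6 of `Br[C:6]#[N+:8][O-:7]`, the carbon bonded to N8, and N8 in turn carries the oxygen O7. In `C/[CH:5]=[CH:1]/C(F)(F)F` the double bond C1-C5 has a trifluoromethyl group on C1 and a methyl group on C5, so each alkene carbon bears one substituent and one hydrogen. Written as one step, the change is `Br[C:6]#[N+:8][O-:7].C/[CH:5]=[CH:1]/C(F)(F)F>>C[C@H:5]1[O:7][N:8]=[C:6](Br)[C@@H:1]1C(F)(F)F`. The step drawn here, read from left to right, is a 1,3-dipolar cycloaddition of a nitrile oxide to an alkene.

Two bonds form, C6-C1 and O7-C5, and the product has a ring of five atoms: C1, C5, O7, N8 and C6. C1-C5 drops to a single bond and C6-N8 drops to a double bond. The oxygen thus lands on the methyl-bearing carbon, and the bromine-bearing C6 lands on the carbon with the trifluoromethyl group.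

How high is the barrier of this step, and counted from where? The forecaster reasoned that a group on each alkene carbon would raise the distortion cost above that of a terminal alkene. The forecaster expected the trifluoromethyl group to offset part of that cost by lowering the acceptor orbital of the alkene. The forecaster reasoned that two new sigma bonds in place of two pi components would make the step exothermic, and it expected the trans arrangement of the two ring substituents to temper that slightly.

The energies that answer these questions rest on one convention: unless something else is named, an energy here is an electronic energy at ωB97M-V/def2-TZVP on geometries from B3LYP-D3(BJ)/def2-SVP in the gas phase and a barrier is counted from the separated molecules. The calculation finds a barrier of 10.2 kcal/mol above the separated molecules, in electronic energy at ωB97M-V/def2-TZVP//B3LYP-D3(BJ)/def2-SVP in the gas phase. The blind forecast of 14.0 kcal/mol for the barrier in electronic energy above the separated molecules at ωB97M-V/def2-TZVP//B3LYP-D3(BJ)/def2-SVP in the gas phase turned out 3.8 kcal/mol too high.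

The second starting point is the complex of the two partners, the minimum at the reactant end of the path. The same saddle point has a barrier of 15.1 kcal/mol above the complex of the two partners, in electronic energy at ωB97M-V/def2-TZVP//B3LYP-D3(BJ)/def2-SVP in the gas phase. Counted from the complex of the two partners the barrier in electronic energy at B3LYP-D3(BJ)/def2-SVP in the gas phase is 6.5 kcal/mol higher than counted from the separated molecules. The depth of the complex is no sharp number here: in a double-zeta basis close partners borrow each other's basis functions, and that lowers both the complex and the transition state by a few kcal/mol against the separated molecules.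

The geometries can stay as they are while the level of the energy changes. With the saddle point and the minima on both sides kept as optimised at B3LYP-D3(BJ)/def2-SVP, the barrier in electronic energy above the separated molecules in the gas phase comes to 5.4 kcal/mol at B3LYP-D3(BJ)/def2-SVP, 2.7 kcal/mol at B3LYP-D3(BJ)/6-31G(d), 6.2 kcal/mol at PBE0-D3(BJ)/def2-SVP and 10.2 kcal/mol at ωB97M-V/def2-TZVP. Taking the level of the geometries as the reference, from B3LYP-D3(BJ)/def2-SVP to B3LYP-D3(BJ)/6-31G(d)//B3LYP-D3(BJ)/def2-SVP the barrier, counted from the separated molecules, falls by 2.7 kcal/mol; both barriers are in electronic energy in the gas phase. In the other comparison, from B3LYP-D3(BJ)/def2-SVP to PBE0-D3(BJ)/def2-SVP//B3LYP-D3(BJ)/def2-SVP the barrier, counted from the separated molecules, moves by 0.8 kcal/mol: the two values count as about the same; both barriers are in electronic energy in the gas phase.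

The last question is where the step leads. The step has a reaction energy that comes to -51.6 kcal/mol between the minima at the two ends of the path, in electronic energy at ωB97M-V/def2-TZVP//B3LYP-D3(BJ)/def2-SVP in the gas phase. It also has a reaction energy that comes to -43.9 kcal/mol between the minima at the two ends of the path, in electronic energy at B3LYP-D3(BJ)/def2-SVP in the gas phase. The step shows a reaction energy that comes to -56.5 kcal/mol between the separate, relaxed molecules of the two sides, in electronic energy at ωB97M-V/def2-TZVP//B3LYP-D3(BJ)/def2-SVP in the gas phase. The blind forecast of -40.0 kcal/mol for the reaction energy in electronic energy between the separate, relaxed molecules of the two sides at ωB97M-V/def2-TZVP//B3LYP-D3(BJ)/def2-SVP in the gas phase turned out 16.5 kcal/mol too high.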